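`C[C:8]1=[CH:4]C[CH:9]=[CH:3]1.C[CH:6]=[O:2]`

We start from the one thing that is changed: the group on C8 of the cyclopentadiene ring. In the methyl member the diene is `CC1=CCC=C1`, in the cyano member it is `N#CC1=CCC=C1`, and both meet the same acetaldehyde, `CC=O`. Let us put the labelled reaction of the methyl member on the board: `C[C:8]1=[CH:4]C[CH:9]=[CH:3]1.C[CH:6]=[O:2]>>C[C:8]1=[CH:3][C@H:9]2C[C@@H:4]1[C@H:6](C)[O:2]2`.

Where does C8 sit among the reacting atoms? It takes no new bond itself. It is an inner carbon of the diene, joined to C4 and to C3. C4 is the diene end next to it, and there the bond C4-C6 forms. The other diene end, C9, lies one atom further round, beyond C3, and there the bond C9-O2 forms. In the drawn structures C4-C8, C3-C9 and C6-O2 drop to single bonds, and C8-C3 rises to a double bond. The reacting atoms form a ring of six atoms at each saddle point, and both are exo.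

What is open, then? How high is each barrier? Which of the two new bonds has come further in each member, and how evenly do the bonds change? Where does the step end?

We begin with the energies, and we fix our convention: energies are given in electronic energy at ωB97M-V/def2-TZVP//B3LYP-D3(BJ)/def2-SVP in the gas phase, unless something else is named, and a barrier is counted from the separated molecules. In the calculation, going from the methyl member to the cyano member raises the barrier in electronic energy above the separated molecules at ωB97M-V/def2-TZVP//B3LYP-D3(BJ)/def2-SVP in the gas phase by 2.4 kcal/mol, from 21.4 kcal/mol to 23.8 kcal/mol.

Now the transition states, one bond at a time. A word on terms: bond orders are Wiberg bond orders in the IAO basis, at B3LYP-D3(BJ)/def2-SVP. The bond next to the varied group is C4-C6, and it comes up among the things that both members share: the two members are about the same in the C4-C6 distance and the mean share of their change in bond order that the two forming bonds have made, all at the transition state. As for the place along the path, the transition state is central in both members.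

Next we ask about the bond at the remote end. The optimised structures show that C9-O2 at the transition state of the methyl member, 2.13 Å, is longer than that bond at the transition state of the cyano member, 2.07 Å.

Which new bond has come further within each member? For methyl, C4-C6 is further along than C9-O2 at the transition state of the methyl member. With the cyano group on C8, at the transition state of the cyano member, C9-O2 is less advanced than C4-C6.

How evenly do all six bonds change? Here the synchronicity at the transition state of the methyl member, 0.76, is smaller than that at the transition state of the cyano member, 0.82.

Where does the step end? On the product side, the reaction energy in electronic energy between the separate, relaxed molecules of the two sides at ωB97M-V/def2-TZVP//B3LYP-D3(BJ)/def2-SVP in the gas phase for the methyl member, -11.7 kcal/mol, and that for the cyano member, -11.2 kcal/mol, are about the same.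

One more look, at the energies that belong to the geometries themselves: the barrier in electronic energy above the separated molecules at B3LYP-D3(BJ)/def2-SVP in the gas phase for the cyano member, 19.8 kcal/mol, is higher than that for the methyl member, 17.9 kcal/mol.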